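Student: How high is the barrier when `C=[N+](C)[N-]C(C)=O` adds to `C#CC`, and what does that number depend on?

Tutor: Start with the drawing, `CC(=O)[N-:1][N+:7](C)=[CH2:8].C[C:4]#[CH:2]>>CC(=O)[N:1]1[N:7](C)[CH2:8][CH:2]=[C:4]1C`. In the first reactant N1 carries the formal negative charge and sits next to the carbonyl carbon of an acetyl group. Its neighbour N7 carries the formal positive charge, bears a methyl group and is drawn with a double bond to the methylene carbon C8. In the alkyne, C2 is the end that holds a hydrogen, and C4 is the end that holds the methyl group.

Now compare this with the product `CC(=O)[N:1]1[C:4](C)=[CH:2][CH2:8][N:7]1C`. The bonds C8-C2 and N1-C4 are new bonds. N1, N7, C8, C2 and C4 are then linked in a circle, so the product holds a five-membered ring. C8-N7 drops to a single bond, and the triple bond of the alkyne ends as the double bond of the ring. The methyl-bearing carbon ends up beside the acylated nitrogen.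

What does it cost to bring the two molecules to the saddle point? An energy needs a convention, and here barriers are counted from the separated molecules; unless something else is named they are given in electronic energy, in the gas phase, at B3LYP-D3(BJ)/def2-SVP. That is also the level at which the saddle point and the minima on both sides were optimised. For this step the optimised structures yield a barrier of 8.8 kcal/mol in electronic energy above the separated molecules at B3LYP-D3(BJ)/def2-SVP in the gas phase. The ring closure comes with a -64.1 kcal/mol reaction energy in electronic energy between the separate, relaxed molecules of the two sides at B3LYP-D3(BJ)/def2-SVP in the gas phase.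

What do other levels say on the same set of structures? The structures stay as they are, and only the energy is evaluated anew. Take the next level by name, and the result is a barrier of 12.0 kcal/mol in electronic energy above the separated molecules at B3LYP-D3(BJ)/def2-TZVP//B3LYP-D3(BJ)/def2-SVP in the gas phase. As for the shift, set against B3LYP-D3(BJ)/def2-SVP, B3LYP-D3(BJ)/def2-TZVP//B3LYP-D3(BJ)/def2-SVP raises the barrier, counted from the separated molecules, by 3.2 kcal/mol, both in electronic energy in the gas phase. The reaction energy there appears as a -55.5 kcal/mol reaction energy in electronic energy between the separate, relaxed molecules of the two sides at B3LYP-D3(BJ)/def2-TZVP//B3LYP-D3(BJ)/def2-SVP in the gas phase.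

What about the remaining level? For it the calculation gives a barrier of 11.3 kcal/mol in electronic energy above the separated molecules at M06-2X/6-31G(d)//B3LYP-D3(BJ)/def2-SVP in the gas phase. Beside that stands a -67.3 kcal/mol reaction energy in electronic energy between the separate, relaxed molecules of the two sides at M06-2X/6-31G(d)//B3LYP-D3(BJ)/def2-SVP in the gas phase. For the barrier, set against B3LYP-D3(BJ)/def2-SVP, M06-2X/6-31G(d)//B3LYP-D3(BJ)/def2-SVP raises the barrier, counted from the separated molecules, by 2.5 kcal/mol, both in electronic energy in the gas phase.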